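Two groups catch the eye at the reacting atoms of `[OH+]=C([C:9](C(F)(F)F)=[CH2:2])/[CH:6]=[CH:8]/F>>OC1=[CH:6][C@H:8](F)[CH2:2][C+:9]1C(F)(F)F`: a trifluoromethyl group on C9 and a fluorine on C8. The step drawn here, read from left to right, is a Nazarov cyclisation.

The reactant `[CH2:2]=[C:9](C(=[OH+])/[CH:6]=[CH:8]/F)C(F)(F)F` is a protonated ketone. Its central carbon carries no label and is double-bonded to an oxygen, which has one hydrogen and the formal positive charge. Two alkene arms hang on this central carbon. In one arm, C9 is bonded directly to the central carbon and carries the trifluoromethyl group, with its three fluorines. C9 is double-bonded to C2, a methylene end with two hydrogens and no other substituent. In the other arm, C6 is bonded directly to the central carbon and has one hydrogen. C6 is double-bonded to C8, which has one hydrogen and the fluorine. This double bond is drawn trans, with the fluorine on C8 across from the central carbon on C6.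

The two outer ends of the arms, C2 and C8, are the atoms that join. C2-C8 forms, and it is the one new bond between labelled atoms. C2-C9 drops to a single bond. C6-C8 drops to a single bond.

The product `OC1=[CH:6][C@H:8](F)[CH2:2][C+:9]1C(F)(F)F` has a new five-membered ring, made of C2, C8, C6, C9 and the formerly central carbon. C8 now bears its hydrogen and fluorine as a drawn stereocentre, and C2 is a ring methylene. The oxygen is a neutral hydroxyl group, and its carbon has a new double bond to C6. The formal positive charge is drawn on C9, which still bears the trifluoromethyl group.

In this class one molecule passes through the saddle point; level, geometries and harmonic frequencies: B3LYP-D3(BJ)/def2-SVP, gas phase; both barriers count from the reactant at its lowest located minimum. Zero-point energy is what a molecule's vibrations keep at absolute zero; a barrier takes in its change from starting point to saddle point. A correction of -1.1 kcal/mol leads from 27.0 kcal/mol in electronic energy to 25.9 kcal/mol with zero-point energy. 133 reactions counted for the class: a median correction of -0.8 kcal/mol, four in five between -1.0 kcal/mol and -0.5 kcal/mol. Taking 0.8 kcal/mol off the electronic barrier of each of these reactions gave the one with zero-point energy to within 0.3 kcal/mol in at least four cases in five: the margin to keep. Here: 27.0 kcal/mol less 0.8 kcal/mol leaves 26.2 kcal/mol, against 25.9 kcal/mol computed: 0.3 kcal/mol apart, inside the margin.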